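A: Begin with what survives the step: the pair of five-membered rings sharing one carbon, the phenyl group on one ring, the ketone in that same ring, the ester in the other, and the ring carbon with a methyl group that carries the alkene.

B: Put the step up.

A: `[CuH:1]<-1<-2(<-[CH2:2]=[CH:4]1[C@]1(COC([C@@]31OC(c1ccccc1)=CC3=O)=O)C)<-[P](C)(CCC[P]2(C)C)C>>[Cu:1]<-1(<-[P](CCC[P]1(C)C)(C)C)[CH2:2][CH2:4][C@]1(C)[C@]2(C(OC1)=O)OC(c1ccccc1)=CC2=O`

B: What sits on the metal?

A: In the starting complex Cu1 carries bis(dimethylphosphino)propane. Each phosphorus bears two methyl groups, and the chelate makes a six-membered ring with copper. Beside it, Cu1 holds H1 and, side-on, the alkene C2-C4. C2 is the end carbon, and C4 is bonded to the ring carbon with the methyl group.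

B: Which atoms move?

A: As drawn, C4-H1 forms, and Cu1-H1 and Cu1-C4 break. Cu1-C2 stays, and at the end the two-carbon chain C2-C4 joins copper to the ring carbon.

B: What do we call that event?

A: The step is the shift of a hydride from copper to the inner carbon of a bound alkene.

B: Which way round does the hydrogen go, and who settled it?

A: The direction of addition was set by the drawing and not found by the calculation, and the direction with Cu1 on C4 is not told here.

B: Does the hydride go after some other group first, the ketone or the ester?

A: Whether the hydride would take another group of the molecule first was not examined.

B: What spin state does the complex have?

A: The complex was treated as a singlet at all three points.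

B: Then on to the shapes. How were they obtained?

A: Both energies and geometries are those of a neural network potential named OrbMol v2; the potential was trained to reproduce ωB97M-V/def2-TZVPD, and a small network, taught at that level on copper hydride insertions that leave copper on the inner carbon and on like steps at other metals, but on none that leave copper on the end carbon, corrected both geometries and energies.

B: Start at copper.

A: Cu1-H1 is 1.59 Å in the reactant form and 1.63 Å in the transition structure. Cu1-C4 runs from 2.16 Å in the reactant form to 2.11 Å at the saddle point.

B: And the alkene?

A: C4-C2 runs from 1.36 Å in the reactant form to 1.42 Å in the transition state.

B: The new link?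

A: C4-H1 comes to 1.64 Å at the saddle point.

B: And the product form?

A: No bond lengths are quoted for the end, as too few were checked.

B: Now the energies.

A: Values are gas-phase electronic energy, measured from the starting minimum. Going forward, the step faces a 10.3 kcal/mol barrier.

B: The path began from one initial conformer.

A: The step ends 17.1 kcal/mol below its start, leaving a barrier of 27.4 kcal/mol for the way back.

B: What about the moving hydrogen in these figures?

A: Zero-point energy is not part of the electronic energies, while a hydrogen moves in this step.

B: And the rest of the cycle?

A: The earlier and later steps of the cycle were not computed.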